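The bonds at issue in `[CH:8]#[N+:1][NH-:5].FC(F)(F)Oc1ccc([C:9]#[N:4])cc1>>FC(F)(F)Oc1ccc(-[c:9]2[nH:5][n:1][cH:8][n:4]2)cc1` are C8-N4 and N5-C9: both are new, and no bond is drawn as broken outright. Each partner brings a triple bond, C8-N1 in `[CH:8]#[N+:1][NH-:5]` and N4-C9 in `[N:4]#[C:9]c1ccc(OC(F)(F)F)cc1`. N1 bears a formal plus charge and N5 a formal minus charge, and each of C8 and N5 carries a hydrogen. On the other side, C9 is the carbon of a cyano group on a benzene ring, with the trifluoromethoxy group para to it. Closing C8-N4 and N5-C9 joins C8, N1, N5, C9 and N4 into the ring of five atoms in `FC(F)(F)Oc1ccc(-c2ncn[nH]2)cc1`, and the formal charges are gone.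

The step drawn here, read from left to right, is a 1,3-dipolar cycloaddition of a nitrile imine to a nitrile.

What stands between these two ends? How high is the saddle point, and which of its several numbers is meant when one speaks of the barrier? How far does that number move from one kind of energy to the next?

Energies are given in electronic energy at ωB97M-V/def2-TZVP//B3LYP-D3(BJ)/def2-SVP in the gas phase, unless something else is named, and a barrier is counted from the complex of the two partners. On that footing, the calculation finds a barrier in electronic energy above the complex of the two partners at ωB97M-V/def2-TZVP//B3LYP-D3(BJ)/def2-SVP in the gas phase that comes to 15.3 kcal/mol. Zero-point energy is the first term to enter, and with it the step has a barrier in electronic energy with zero-point energy above the complex of the two partners at ωB97M-V/def2-TZVP//B3LYP-D3(BJ)/def2-SVP in the gas phase that comes to 15.5 kcal/mol. Going from electronic energy to electronic energy with zero-point energy at B3LYP-D3(BJ)/def2-SVP in the gas phase moves the barrier, counted from the complex of the two partners, by 0.2 kcal/mol, which counts as about the same. Enthalpy is the next term, and the step then shows a barrier in enthalpy above the complex of the two partners at ωB97M-V/def2-TZVP//B3LYP-D3(BJ)/def2-SVP in the gas phase that comes to 14.5 kcal/mol. Going from electronic energy to enthalpy at B3LYP-D3(BJ)/def2-SVP in the gas phase moves the barrier, counted from the complex of the two partners, by 0.8 kcal/mol, which counts as about the same. Free energy comes next, in its harmonic form, where the calculation places a barrier in free energy (harmonic, 1 atm) above the complex of the two partners at ωB97M-V/def2-TZVP//B3LYP-D3(BJ)/def2-SVP in the gas phase that comes to 17.5 kcal/mol. Going from electronic energy to free energy (harmonic, 1 atm) at B3LYP-D3(BJ)/def2-SVP in the gas phase raises the barrier, counted from the complex of the two partners, by 2.2 kcal/mol. The treatment of low modes is the next choice, and the same saddle point carries a barrier in free energy (low modes after Grimme, 1 atm) above the complex of the two partners at ωB97M-V/def2-TZVP//B3LYP-D3(BJ)/def2-SVP in the gas phase that comes to 16.8 kcal/mol. Going from electronic energy to free energy (low modes after Grimme, 1 atm) at B3LYP-D3(BJ)/def2-SVP in the gas phase raises the barrier, counted from the complex of the two partners, by 1.5 kcal/mol.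

The standard state of a free energy of dissolved species fixes the concentration, or for a gas the pressure, at which each species is counted. The change of reference gives a barrier in free energy (harmonic, 1 M) above the complex of the two partners at ωB97M-V/def2-TZVP//B3LYP-D3(BJ)/def2-SVP in the gas phase that comes to 17.5 kcal/mol. For the low modes after Grimme, the corresponding figure is a barrier in free energy (low modes after Grimme, 1 M) above the complex of the two partners at ωB97M-V/def2-TZVP//B3LYP-D3(BJ)/def2-SVP in the gas phase that comes to 16.8 kcal/mol.

Where does the step lead? The path has a reaction energy of -75.1 kcal/mol in electronic energy between the minima at the two ends of the path at B3LYP-D3(BJ)/def2-SVP in the gas phase. The step shows a reaction energy of -78.3 kcal/mol in electronic energy between the minima at the two ends of the path at ωB97M-V/def2-TZVP//B3LYP-D3(BJ)/def2-SVP in the gas phase.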